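What does it cost to bring these two molecules to their transition state, and which of them pays for it? The step in question is `COC(=O)[C:5](C)=[N+:6]=[N-:8].C/[N:9]=[CH:2]/CC(F)F>>COC(=O)[C@:5]1(C)[N:6]=[N:8][N:9](C)[C@H:2]1CC(F)F`. As drawn, from left to right, this step is a 1,3-dipolar cycloaddition of a diazo compound to an imine. Partner A is `COC(=O)[C:5](C)=[N+:6]=[N-:8]`, which bears C5, N6 and N8, and partner B is `C/[N:9]=[CH:2]/CC(F)F`, which bears C2 and N9.

The drawing settles several things at once. Two bonds have to form, C5-C2 and N8-N9. C5-N6 drops to a single bond, and C2-N9 drops to a single bond as well. C5 carries an ester group and a methyl group, C2 carries a hydrogen and a difluoroethyl chain, and N9 carries a methyl group. The ring of the product has five atoms, three of them nitrogen atoms in an unbroken row. What the drawing leaves open is plain enough. Do the new bonds arise in one stage of the path? How far has each come at the saddle point, and which way does charge pass between the molecules?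

At the transition state the reacting atoms form a ring of five atoms, and the carbonyl group on C5 is s-trans. The optimised structure has C5-C2 at 2.06 Å and N8-N9 at 2.06 Å at the transition state. To follow the progress of these bonds, a convention is needed: the bond orders are of Wiberg's kind, in the IAO basis and the charges are IAO charges, at B3LYP-D3(BJ)/def2-SVP. C5-C2 has covered 50% of the way to its product bond order at the transition state, and N8-N9 has covered 34% of the way to its product bond order. C5-C2 is further along than N8-N9 at the transition state: the bond order of C5-C2 at the transition state, 0.48, is larger than that of N8-N9, 0.40. For the pair, the calculation reports a synchronicity of 0.81 at the transition state. Among the bonds already present in the partners, the saddle point has a C5-N6 bond order of 1.10 at the transition state, a C2-N9 bond order of 1.43 and an N6-N8 bond order of 2.31. The path has a single stage, and the saddle point is central.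

Now the direction of charge. Partner A has given up 0.11 e of charge at the transition state, and partner B has taken up 0.11 e of charge at the transition state. For the frontier orbitals of the two partners, the gap from the HOMO of partner B to the LUMO of partner A at B3LYP-D3(BJ)/def2-SVP, 5.3 eV, is smaller than the gap from the HOMO of partner A to the LUMO of partner B at B3LYP-D3(BJ)/def2-SVP, 6.0 eV.

The question of cost comes next. For the energies, here the level is B3LYP-D3(BJ)/def2-TZVP//B3LYP-D3(BJ)/def2-SVP in the gas phase, energies are told in electronic energy and a barrier is measured from the complex of the two partners, save where something else is named. The climb comes out as a barrier of 29.2 kcal/mol above the complex of the two partners, in electronic energy at B3LYP-D3(BJ)/def2-TZVP//B3LYP-D3(BJ)/def2-SVP in the gas phase. The step ends with a -1.1 kcal/mol reaction energy between the minima at the two ends of the path, in electronic energy at B3LYP-D3(BJ)/def2-TZVP//B3LYP-D3(BJ)/def2-SVP in the gas phase.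

Which partner pays for the shape of the saddle point? The electronic distortion energy of partner A at B3LYP-D3(BJ)/def2-SVP in the gas phase, 30.4 kcal/mol, is larger than that of partner B, 15.0 kcal/mol. Once distorted, the two partners meet with an electronic interaction energy of -28.2 kcal/mol between the two distorted partners at the transition state at B3LYP-D3(BJ)/def2-SVP in the gas phase. This step's reaction energy is better taken from ωB97M-V/def2-TZVP, which on the same geometries gives -10.9 kcal/mol.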